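A: Begin with what the forecaster could see. It had the two drawn structures, `CC(=O)ONN=O` going to `CC(=O)On1[nH]o1`, the list of bonds that change, and the level and medium. It had no energy, no length and no bond order from any calculation.

B: And what do the drawings themselves say?

A: The labelled reaction is `C[C:9](=O)[O:7]N[N:4]=[O:1]>>C[C:9](=O)[O:1][n:4]1[nH][o:7]1`. The acetyl carbon C9 is bonded to O7 in the reactant and to O1 in the product. C9-O7 breaks and C9-O1 forms. O7-N4 forms as well, and that closes a three-membered ring of two nitrogens and one oxygen in the product.

B: How did the forecaster get from there to a barrier?

A: The forecaster reasoned that the acyl transfer alone would be tolerable. It expected the cost to come from the small ring and from giving up the nitroso double bond. It guessed that the product would lie above the reactant and that the climb would exceed that of an ordinary acyl transfer.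

B: And the look of the saddle point?

A: The forecaster argued that a step ending on such a product should have its transition state shifted toward that product. It therefore expected the old bond from C9 to O7 to be stretched and the new bond from O7 to N4 to be approaching its final length.

B: Then geometry next. What surrounds the saddle point?

A: The reacting atoms C9, O7, N4 and O1 form a ring of four atoms there, and the optimised structure carries a single imaginary frequency of 548i cm-1. Start with the bond that closes the product ring: the saddle point has O7-N4 measuring 1.76 Å at the transition state, against O7-N4 measuring 1.40 Å at the product end of the path.

B: The verdict on that length?

A: The blind forecast of 1.85 Å for O7-N4 at the transition state was 0.09 Å too long, which counts as a hit.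

B: Now the bond that breaks.

A: It begins as C9-O7 measuring 1.39 Å at the reactant end of the path, and the calculation finds C9-O7 measuring 2.03 Å at the transition state. For this distance, the forecast of 1.95 Å for C9-O7 was 0.08 Å too short, which counts as a hit.

B: Lengths alone do not tell how far each bond has come. Which measure do you use?

A: A word on terms: by bond order is meant the Wiberg bond order in the IAO basis, by charge the IAO charge, at B3LYP-D3(BJ)/def2-SVP. With that measure, C9-O7 stands at 70% of its change in bond order at the transition state, and C9-O1 stands at 42% of its change in bond order.

B: And O7-N4?

A: O7-N4 stands at 52% of its change in bond order. Over the set, on average the three forming and breaking bonds stand at 55% of their change in bond order.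

B: Where does that place the transition state on the path?

A: As to its position, the blind forecast that the transition state would be late does not hold: this is a central transition state.

B: That leaves the height. What is the convention?

A: Throughout, the level is M06-2X/def2-TZVP//B3LYP-D3(BJ)/def2-SVP in the gas phase and the energies are given in electronic energy, unless something else is named; a barrier is counted from the minimum at the reactant end of the path. The far end of the path shows a reaction energy in electronic energy between the minima at the two ends of the path at M06-2X/def2-TZVP//B3LYP-D3(BJ)/def2-SVP in the gas phase that comes to 49.9 kcal/mol.

B: And the barrier itself?

A: The saddle point stands for a barrier in electronic energy above the minimum at the reactant end of the path at M06-2X/def2-TZVP//B3LYP-D3(BJ)/def2-SVP in the gas phase that comes to 82.3 kcal/mol.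

B: How does that compare with the forecast?

A: The blind forecast of 45.0 kcal/mol for the barrier in electronic energy above the minimum at the reactant end of the path at M06-2X/def2-TZVP//B3LYP-D3(BJ)/def2-SVP in the gas phase was 37.3 kcal/mol too low.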